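`FC(F)(F)[C:2]([CH:10]=[C:8]=[O:5])=[O:9].C[Si](C)(C)C[CH:4]=[O:7]`

The bonds to make are O9-C4 and C8-O7, and the bonds to break can be looked for in the labels of `FC(F)(F)[C:2]([CH:10]=[C:8]=[O:5])=[O:9].C[Si](C)(C)C[CH:4]=[O:7]>>C[Si](C)(C)C[C@@H:4]1[O:9][C:2](C(F)(F)F)=[CH:10][C:8](=[O:5])[O:7]1`. As drawn, from left to right, this step is a [4+2] cycloaddition of an alpha-oxoketene with a carbonyl compound to a 1,3-dioxin-4-one.

The left side holds two molecules. One is a ketene, `[O:5]=[C:8]=[CH:10][C:2](=[O:9])C(F)(F)F`: O5 is double-bonded to C8, and C8 is double-bonded to C10. C10 carries one hydrogen and is joined to the ketone carbon C2, which is double-bonded to O9 and carries the trifluoromethyl group. The other molecule is an aldehyde, `C[Si](C)(C)C[CH:4]=[O:7]`: C4 is double-bonded to O7 and carries one hydrogen and a methylene group, and that methylene group bears the trimethylsilyl group. The right side holds one molecule, `C[Si](C)(C)C[C@H]1OC(=O)C=C(C(F)(F)F)O1`, a six-membered ring with two oxygens in it.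

No two atoms bonded on the left come apart on the right. What is lost is double-bond character: C4-O7 drops to a single bond, O9-C2 drops to a single bond, and C10-C8 drops to a single bond. C2-C10 rises to a double bond. In the product, C4 is bonded to both ring oxygens, O7 and O9, and still carries its hydrogen and the methylene group. It is drawn with a defined configuration. C8 is a carbonyl carbon with O5 outside the ring, and C2 carries the trifluoromethyl group on the ring's carbon-carbon double bond.

By reaction energy is meant the difference between the separate, relaxed molecules of the two sides; the comparison is of electronic energies in the gas phase; the geometries come from B3LYP-D3(BJ)/def2-SVP and stay the same at both levels. For this step the calculation gives a reaction energy of -24.3 kcal/mol at B3LYP/def2-SVP and of -31.5 kcal/mol at B3LYP-D3(BJ)/def2-SVP; that is a shift of -7.2 kcal/mol. Among the 473 steps counted for this class, the same change of level shifts the reaction energy by -6.1 kcal/mol in the median, by -7.6 kcal/mol to -4.3 kcal/mol in eight of ten; among those counted, this step lies inside that span. Given a further step of the class, its reaction energy at B3LYP/def2-SVP less 6.1 kcal/mol stands for the one at B3LYP-D3(BJ)/def2-SVP, give or take 1.8 kcal/mol, that span's farthest reach from its median; it is the shift's spread that the margin measures: how near either level comes to the true value is another matter. On this step: -24.3 kcal/mol less 6.1 kcal/mol gives -30.4 kcal/mol; at B3LYP-D3(BJ)/def2-SVP the calculation gives -31.5 kcal/mol, 1.1 kcal/mol away, inside the margin.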